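`C[C:9](C)=[N+:6](C1CC1)[BH3-:3]>>C[CH:9](C)[N:6](C1CC1)[BH2:3]`

`C[C:9](C)=[N+:6](c1ccccc1F)[BH3-:3]>>C[CH:9](C)[N:6](c1ccccc1F)[BH2:3]`

The two reactions drawn here belong to one class: read from left to right, each is a hydride shift from boron to carbon in the Lewis adduct of a borane and an imine.

The single change between the two structures is the group on N6. In the cyclopropyl member that group is a three-membered carbon ring, joined to N6 through one ring carbon. In the 2-fluorophenyl member it is a benzene ring, also joined to N6 through one ring carbon, with fluorine on the ring carbon next to that one. The rest of the drawing is shared. In each reactant, N6 has three neighbours: B3, C9 and the group. C9 is double-bonded to N6 and carries two methyl groups. B3 carries three hydrogens, one of them H3. The formal charges are plus on N6 and minus on B3. In both reactions H3-C9 forms, B3-H3 breaks and C9-N6 drops to a single bond. The changed group sits on N6, which is one end of C9-N6 and the atom between B3 and C9, the two atoms that H3 leaves and joins. Each product has no formal charges: N6 carries B3 with its two remaining hydrogens, an isopropyl group built on C9 and H3, and the member's own group.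

The level and the medium stay the same throughout: B3LYP-D3(BJ)/def2-SVP, in the gas phase; no lower barrier is named where the two lie within 1.0 kcal/mol; each structure is optimised at B3LYP-D3(BJ)/def2-SVP, and the harmonic frequencies are computed on it at the same level; for either member a barrier is the height above the reactant at its lowest located minimum; a free energy here means 298.15 K and an ideal gas at 1 atm for every molecule.

In electronic energy, the cyclopropyl member has a barrier of 25.4 kcal/mol and the 2-fluorophenyl member one of 24.3 kcal/mol; between the two lies a gap of 1.1 kcal/mol, the 2-fluorophenyl member being the lower.

For the cyclopropyl member the barrier in free energy is 24.9 kcal/mol, for the 2-fluorophenyl member it is 24.2 kcal/mol; at 0.7 kcal/mol apart the two are too close to call.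

Between electronic energy and free energy the two barriers move by -0.5 kcal/mol (the cyclopropyl member) and -0.1 kcal/mol (the 2-fluorophenyl member): the gap (the 2-fluorophenyl member's barrier less the cyclopropyl member's) goes from -1.1 kcal/mol to -0.7 kcal/mol and so moves by 0.4 kcal/mol.

With 115 pairs of 80 reactions of this class counted, a barrier's move has a median size of 0.7 kcal/mol, a gap's move one of 0.6 kcal/mol, and eight of ten gaps move by no more than 1.3 kcal/mol; of the 75 pairs whose gap is called in electronic energy, the order in free energy is the same in 66, the reverse in none and too close to call in 9; this pair is one of those counted.

For a further pair of this class, carry the gap over from electronic energy to free energy unchanged and allow 1.3 kcal/mol, which covers eight cases of ten; against a gap's 0.6 kcal/mol, a barrier's own median move is 0.7 kcal/mol: more, but not twice as much; these numbers leave aside how near the harmonic treatment comes to the truth.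

This pair's own move of the gap, 0.4 kcal/mol, lies within the 1.3 kcal/mol that covers eight cases of ten; the pair's order, called in electronic energy, comes too close to call in free energy.

How often such an estimate holds was counted on some computed cases of the class; for further cases it may hold less often.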